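Bonds to make and break, read off `C[CH3:6].[H]/N=[C:2](/C)[N:8](C)N>>C[NH:8]N.[H]/N=[C:2](/C)[CH2:6]C`: C2-C6 and N8-H6 form, C6-H6 and N8-C2 break. Sorted by what happens to the bonds, this step stands with steps that start from two molecules, from a public data set, recomputed at one level, in which likewise a carbon-carbon bond forms, a hydrogen-nitrogen bond forms, a carbon-hydrogen bond breaks and a carbon-nitrogen bond breaks. Membership goes by the changing bonds and by which of them share an atom, not by what else the molecules bear; the largest member has 10 non-hydrogen atoms. One partner is ethane, `C[CH3:6]`: C6 is one of its two carbons, and it bears H6, two further hydrogens and a methyl group. The other partner is `[H]/N=[C:2](/C)[N:8](C)N`, built round C2. C2 carries a methyl group, a double bond to a nitrogen with one hydrogen on it, and a single bond to N8. N8 has two further neighbours, a methyl group and an amino group, and no hydrogen of its own. No atom in either molecule carries a formal charge as drawn. The two bonds to be lost lie one in each molecule: C6-H6 in ethane, N8-C2 in the other partner. Each new bond joins an atom of one molecule to an atom of the other. At the saddle point, C2, C6, H6 and N8 form a ring of four atoms. What is new in the products: C2 bears C6 where it bore N8, and C6 with its methyl group makes an ethyl group on C2 in `[H]/N=[C:2](/C)[CH2:6]C`; N8 bears the former H6 where it bore C2, in methylhydrazine, `CNN`. Both barriers count from the separated molecules, at B3LYP-D3(BJ)/def2-SVP in the gas phase, with geometries and harmonic frequencies of that level; in this class two molecules meet at the saddle point. Vibrations keep half a quantum each even at absolute zero: the zero-point energy; its change on the way to the saddle point goes into the barrier. A correction of -1.5 kcal/mol leads from this step's barrier of 79.0 kcal/mol in electronic energy to 77.5 kcal/mol with zero-point energy. 130 steps of the class are counted: their median correction is -1.6 kcal/mol, and four of five run from -2.6 kcal/mol to -0.4 kcal/mol; this step's correction lies inside that range. With only the electronic barrier of a further step in hand: take off 1.6 kcal/mol, keep 1.2 kcal/mol as margin; at least four of five counted steps lay inside. Tried on this step: 79.0 kcal/mol with 1.6 kcal/mol taken off comes to 77.4 kcal/mol; the calculation gives 77.5 kcal/mol: 0.1 kcal/mol off, inside the margin.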